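`Clc1ccc(/[CH:6]=[S+:1]/[O-:5])cc1.CC[C:3]#[CH:2]>>CC[C:3]1=[CH:2][C@@H:6](c2ccc(Cl)cc2)[S:1][O:5]1`

`Clc1ccc(/[CH:6]=[S+:1]/[O-:5])cc1.FC(F)(F)[C:3]#[CH:2]>>FC(F)(F)[C:3]1=[CH:2][C@H:6](c2ccc(Cl)cc2)[S:1][O:5]1`

The pair shown is made of two reactions of a single class: from left to right as drawn, a 1,3-dipolar cycloaddition of a sulfine (a thiocarbonyl oxide) to an alkyne each time.

The ethyl member and the trifluoromethyl member share one left-hand partner, the sulfine, in which C6 carries a hydrogen and a para-chlorophenyl ring and is doubly bonded to S1, while S1 bears a positive formal charge and the singly bonded O5 a negative one. Beside it on the left-hand side of each reaction stands a terminal alkyne, with a hydrogen on C2 and a triple bond C2-C3. The right-hand side of each reaction is a single molecule, a five-membered ring running C3, C2, C6, S1, O5 and back to C3. That ring has two bonds that the left-hand side lacks: C6-C2 and O5-C3 form. No bond between labelled atoms is gone outright. C6-S1 drops to a single bond, the triple bond C2-C3 stands as a double bond in the ring, and the formal charges on S1 and O5 are gone. The one change from member to member is the group on C3: an ethyl group in the ethyl member, a trifluoromethyl group in the trifluoromethyl member. On the left-hand side that group sits on the alkyne carbon C3, an atom whose bonds change; on the right-hand side it sits on the same atom, now the ring carbon that carries the new bond to O5 and the double bond to C2.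

Lower means further towards the negative; at 1.0 kcal/mol or less apart, two reaction energies are too close to call; one definition serves both members: right-hand side less left-hand side, taken between the separate, relaxed molecules of the two sides; the four numbers rest on the structures optimised in the gas phase; only the medium changes; the reaction energies stay electronic and at B3LYP-D3(BJ)/def2-SVP.

Taken in the gas phase, the reaction energy is -63.3 kcal/mol in the ethyl member's case and -65.6 kcal/mol in the trifluoromethyl member's; the trifluoromethyl member's reaction energy is the lower of the two, by 2.3 kcal/mol.

The ethyl member's reaction energy in a conductor-like polarizable continuum model of toluene amounts to -60.7 kcal/mol, the trifluoromethyl member's to -63.4 kcal/mol: a difference of 2.7 kcal/mol, and the trifluoromethyl member lies lower.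

On paper, the trifluoromethyl member's reaction forwards and the ethyl member's backwards add up to an exchange, whose energy is the trifluoromethyl member's reaction energy less the ethyl member's.

Putting the conductor-like model of toluene in place of the gas phase shifts the ethyl member's reaction energy by +2.6 kcal/mol and the trifluoromethyl member's by +2.2 kcal/mol; that takes the difference from -2.3 kcal/mol to -2.7 kcal/mol: a change of 0.4 kcal/mol.

The count for this class covers 566 pairs built from 461 reactions: 0.3 kcal/mol is the median size of a difference's change, 2.5 kcal/mol that of a reaction energy's shift; in eight pairs out of ten the change is 0.5 kcal/mol or less; for the 435 pairs that can be ranked in the gas phase, the ranking in the conductor-like model of toluene is the same in 422, reversed in none and too close to call in 13; that count includes this pair.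

Given a further pair from this class, estimate the difference in the conductor-like model of toluene by the one in the gas phase; eight times out of ten the two lie within 0.5 kcal/mol; in 422 of the 435 ranked pairs the lower member stays the same; single reaction energies are shifted at least twice as much, 2.5 kcal/mol against 0.3 kcal/mol in the median; the counts compare one setting with the other and give no verdict on the continuum model.

The rule, applied to this pair, misses by 0.4 kcal/mol, within the 0.5 kcal/mol allowed; in the gas phase as in the conductor-like model of toluene, the lower reaction energy belongs to the trifluoromethyl member.

How often such an estimate holds was counted on some computed cases of the class; for further cases it may hold less often.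

Oxidised sulfur needs a larger basis than def2-SVP. B3LYP-D3(BJ)/def2-SVP puts the gas-phase reaction energies too low: on the same geometries ωB97M-V/def2-TZVP gives -53.9 kcal/mol for the ethyl member and -56.2 kcal/mol for the trifluoromethyl member.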